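Two bonds have to break in `C[C@H:8]1[CH:5]=[C:9](CC#N)[CH2:6][S:1]1(=O)=O>>C/[CH:8]=[CH:5]/[C:9](CC#N)=[CH2:6].O=[S:1]=O`: C8-S1 and C6-S1. Both run to the same sulfur, S1, which carries two oxygens and leaves with them as sulfur dioxide. The ring as drawn has five atoms, S1, C8, C5, C9 and C6, with a methyl group on C8 and a methylene arm bearing the cyano group on C9. No new atoms get joined on the carbon side, but the double bonds have to be rearranged. C8-C5 rises to a double bond, C9-C6 rises to a double bond, and C5-C9 drops to a single bond. What remains of the ring is the open chain `C=C(/C=C/C)CC#N`, and beside it stands `O=S=O`. The step drawn here, read from left to right, is a cheletropic loss of sulfur dioxide from a 3-sulfolene to a diene.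

Anyone who makes these rings has plain questions at this point. How high is the barrier to getting S1 out of the ring? What does the step cost from start to finish? And if the structures stay as they are and only the level changes, what happens to those two numbers?

The saddle point and the minima on both sides were optimised at B3LYP-D3(BJ)/def2-SVP. Single points at PBE0-D3(BJ)/def2-SVP and at ωB97X-D/def2-SVP then reuse those same structures.

Unless something else is named, an energy here is an electronic energy at B3LYP-D3(BJ)/def2-SVP in the gas phase, and a barrier is counted from the reactant at its lowest located minimum. For this loss of S1 from `C[C@H]1C=C(CC#N)CS1(=O)=O`, the calculation finds a barrier in electronic energy above the reactant at its lowest located minimum at B3LYP-D3(BJ)/def2-SVP in the gas phase that comes to 19.3 kcal/mol. For the whole step, from ring to open chain, the result is a reaction energy in electronic energy between the separate, relaxed molecules of the two sides at B3LYP-D3(BJ)/def2-SVP in the gas phase that comes to 7.2 kcal/mol.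

Now the single points. The saddle point here shows a barrier in electronic energy above the reactant at its lowest located minimum at PBE0-D3(BJ)/def2-SVP//B3LYP-D3(BJ)/def2-SVP in the gas phase that comes to 26.4 kcal/mol. The step from ring to open chain carries a reaction energy in electronic energy between the separate, relaxed molecules of the two sides at PBE0-D3(BJ)/def2-SVP//B3LYP-D3(BJ)/def2-SVP in the gas phase that comes to 18.5 kcal/mol. Set against B3LYP-D3(BJ)/def2-SVP, PBE0-D3(BJ)/def2-SVP//B3LYP-D3(BJ)/def2-SVP raises the barrier, counted from the reactant at its lowest located minimum, by 7.0 kcal/mol, both in electronic energy in the gas phase.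

The remaining single point goes through the same two questions. Its saddle point shows a barrier in electronic energy above the reactant at its lowest located minimum at ωB97X-D/def2-SVP//B3LYP-D3(BJ)/def2-SVP in the gas phase that comes to 27.9 kcal/mol. The step from ring to open chain carries a reaction energy in electronic energy between the separate, relaxed molecules of the two sides at ωB97X-D/def2-SVP//B3LYP-D3(BJ)/def2-SVP in the gas phase that comes to 11.4 kcal/mol. Set against B3LYP-D3(BJ)/def2-SVP, ωB97X-D/def2-SVP//B3LYP-D3(BJ)/def2-SVP raises the barrier, counted from the reactant at its lowest located minimum, by 8.6 kcal/mol, both in electronic energy in the gas phase.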